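In `CO[C:9]1=[CH:4][C:5](C)(C)[S:7][CH:3]=[CH:2]1>>CO/[C:9]([CH:4]=[C:5](C)C)=[CH:2]/[CH:3]=[S:7]`, the bond to break is S7-C5, and the bonds to make are the double bonds S7-C3, C4-C5 and C9-C2. As drawn, from left to right, this step is a six-electron ring opening of a 2H-thiopyran, in which the bond from sulfur to the saturated ring carbon breaks, to an open-chain thiocarbonyl compound with a cis middle double bond.

The reactant is a six-membered ring, read round as C9, C4, C5, S7, C3, C2, with sulfur as its one heteroatom. Its two double bonds are C9-C4 and C2-C3, joined through the C9-C2 single bond. C5 is the saturated ring carbon: it carries two methyl groups and is bonded to S7 and C4. C9 carries a methoxy group, attached through oxygen. C4, C2 and C3 each carry one hydrogen. S7 has two neighbours, C5 and C3. In the same step, C9-C4 drops to a single bond, and so does C2-C3. In the product, S7 is a terminal atom bonded to C3 alone, with the methoxy-bearing C9 in the middle of the chain, and C5 is an alkene carbon at the other end of the chain.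

Both barriers are electronic energies in the gas phase, counted from the reactant at its lowest located minimum, on geometries from B3LYP-D3(BJ)/def2-SVP. This step's barrier is 18.8 kcal/mol at B3LYP/def2-SVP and 18.9 kcal/mol at B3LYP-D3(BJ)/def2-SVP: it moves by +0.1 kcal/mol. The moves of 290 steps computed alike in its class have the median +0.1 kcal/mol; eight of ten are found in the span from -0.1 kcal/mol to +0.5 kcal/mol: this step lies inside that span. Little comes from the class's median move, +0.1 kcal/mol, so look to the allowance; take the barrier at B3LYP/def2-SVP of a next step computed alike and add the median of its class; the barrier at B3LYP-D3(BJ)/def2-SVP should lie within 0.4 kcal/mol of that: in eight of ten cases or more a counted step stayed within the allowance. If nothing is added, this step's barrier at B3LYP/def2-SVP is 0.1 kcal/mol off the one at B3LYP-D3(BJ)/def2-SVP; after the median is added the sum, 18.9 kcal/mol, stands 0.0 kcal/mol away, within the allowance. This step is one of the 290 steps counted. B3LYP-D3(BJ)/def2-SVP puts this step's barrier too low: on the same geometries ωB97M-V/def2-TZVP gives 27.2 kcal/mol.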